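Look at the two molecules as drawn, and begin with what stands on the reacting atoms. In the diene `CS/[CH:5]=[CH:7]/[CH:1]=[CH2:6]`, follow the chain C5, C7, C1, C6. C5 carries a methylthio group through its sulfur, C6 is a methylene end with no substituent, and C7 and C1 between them bear only hydrogen. The double bonds are drawn at the two ends of that chain, with C1-C7 as the single bond in the middle. In the alkene `N#C/[CH:8]=[CH:4]\C#N`, C8 and C4 each carry one cyano group, and you see both groups drawn on the same side of the double bond.

What has to happen? C6-C8 forms and C5-C4 forms: two new bonds. These two differ as drawn. C6-C8 joins the methylene end to a carbon with a cyano group, and C5-C4 joins the carbon with the sulfur to the other carbon with a cyano group. C1-C7 rises to a double bond, while C6-C1, C7-C5 and C8-C4 each drop to a single bond. The product has a ring of six atoms.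

Where, then, is the fork? Both paths make the very same bonds, and what separates them is the name. The exo path is `CS/[CH:5]=[CH:7]/[CH:1]=[CH2:6].N#C/[CH:8]=[CH:4]\C#N>>CS[C@H:5]1[CH:7]=[CH:1][CH2:6][C@H:8](C#N)[C@@H:4]1C#N`, and the endo path is `CS/[CH:5]=[CH:7]/[CH:1]=[CH2:6].N#C/[CH:8]=[CH:4]\C#N>>CS[C@H:5]1[CH:7]=[CH:1][CH2:6][C@@H:8](C#N)[C@H:4]1C#N`. Compare the two product drawings: they carry opposite configurations at C8 and C4, and one and the same configuration at C5.

That leaves you with open questions. How far has each new bond come at each transition state? How high is each barrier? Which path comes out favoured?

Take the bonds now, and fix the yardstick for them: the charges are IAO charges and the bond orders are of Wiberg's kind, in the IAO basis, at B3LYP-D3(BJ)/def2-SVP. On the exo path the reacting atoms form a ring of six atoms at the saddle point. Which of the two new bonds has come further there? In the calculation, C6-C8 is further along than C5-C4 at the exo transition state. Now the endo path, where the reacting atoms again form a ring of six atoms. Which bond has come further here? C6-C8 is further along than C5-C4 at the endo transition state. And where do these saddle points stand on the road from reactants to product? The transition state is early in both paths.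

Next come the energies. Barriers are counted from the separated molecules; unless something else is named they are given in electronic energy, in the gas phase, at ωB97M-V/def2-TZVP//B3LYP-D3(BJ)/def2-SVP. Now set the two transition states side by side: from the exo path to the endo path the barrier in electronic energy above the separated molecules at ωB97M-V/def2-TZVP//B3LYP-D3(BJ)/def2-SVP in the gas phase goes down by 1.3 kcal/mol, from 14.5 kcal/mol to 13.2 kcal/mol. What is the verdict on the fork? The endo path is favoured over the exo path, of the paths computed.

How do the two transition states compare in their bonds and charges? The two paths are about the same in the mean share of their change in bond order that the two forming bonds have made, the charge on C6, the charge on C5, the charge on C8, the charge on C4 and the synchronicity, all at the transition state. And what about the two products, set against the starting molecules? The reaction energy in electronic energy between the separate, relaxed molecules of the two sides at ωB97M-V/def2-TZVP//B3LYP-D3(BJ)/def2-SVP in the gas phase on the endo path, -46.5 kcal/mol, is higher than that on the exo path, -48.5 kcal/mol. The calculation also holds a second pair of barriers for these two saddle points: the barrier in electronic energy above the separated molecules at B3LYP-D3(BJ)/def2-SVP in the gas phase on the exo path, 7.6 kcal/mol, and that on the endo path, 6.7 kcal/mol, are about the same.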